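`C[C:6](=[O:7])/[CH:4]=[C:3](/c1ccco1)[CH3:2]`

H2-O7 has to form and H2-C2 has to break in `C[C:6](=[O:7])/[CH:4]=[C:3](/c1ccco1)[CH3:2]>>C/[C:6]([OH:7])=[CH:4]/[C:3](c1ccco1)=[CH2:2]`. Nothing here goes on trust, so start with the drawing and read it atom by atom. C2 is the carbon of the methyl group on C3, and H2 is one of its three hydrogens. C3 also carries the furan ring and stands in a double bond to C4. C4 is bonded to C6, and C6 holds the carbonyl oxygen O7 and a methyl group of its own. The route from C2 to O7 runs through C3, C4 and C6.

The step drawn here, read from left to right, is a [1,5] sigmatropic shift of hydrogen from a methyl group, cis to the carbonyl group, to the oxygen of an enone or enal, giving a dienol.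

Now compare the two sides of the arrow. On the right, the former H2 sits on O7 as part of a hydroxyl group on C6, and C2 has become a methylene end on C3. Read from the drawings, C2-C3 rises to a double bond, C3-C4 drops to a single bond, C4-C6 rises to a double bond and C6-O7 drops to a single bond. H2 is the atom that changes its partner. The other two hydrogens stay on C2, and the furan ring and the methyl group on C6 are drawn alike on both sides. The drawing ends at this point, and the calculation has to take over.

Where does the transition state lie? 46% of the stretch of the path in which the bonds change lies before the transition state.

The setting, unless another is named: electronic energy, B3LYP-D3(BJ)/def2-SVP, the gas phase; a barrier is measured from the minimum at the reactant end of the path. Bond orders are Wiberg bond orders in the IAO basis.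

Look at H2 at that point. How far does it stand from O7, and how far from C2? The point at 46% of the stretch of the path in which the bonds change has an electronic energy at B3LYP-D3(BJ)/def2-SVP in the gas phase of 27.3 kcal/mol above the minimum at the reactant end of the path, with 1.23 Å for H2-O7 (bond order 0.44), 1.41 Å for H2-C2 (0.42).

How high does the barrier come out, and does a sceptic get the same height from a second level? The calculation gives a barrier of 27.3 kcal/mol above the minimum at the reactant end of the path, in electronic energy at B3LYP-D3(BJ)/def2-SVP in the gas phase. Beside it stands a barrier of 30.1 kcal/mol above the minimum at the reactant end of the path, in electronic energy at ωB97M-V/def2-TZVP//B3LYP-D3(BJ)/def2-SVP in the gas phase.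

How far have H2-O7 and H2-C2 moved at the transition state, taken as a pair? The two forming and breaking bonds have made 55% of their change in bond order at the transition state, on average: by that measure (under 40% early, over 60% late) it is central; where it lies on the way, in per cent of the stretch, is another measure. Along the path the bonds change in one stage.

Go on along the path and look at C2 and O7 once more. How much of H2-C2 is left, and how much of H2-O7 stands? The point at 94% of the stretch of the path in which the bonds change has an electronic energy at B3LYP-D3(BJ)/def2-SVP in the gas phase of 17.4 kcal/mol above the minimum at the reactant end of the path, with 0.98 Å for H2-O7 (bond order 0.76), 1.87 Å for H2-C2 (0.08).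

At 94% of that stretch the path is not yet at its end: the energy there lies 3.6 kcal/mol above the minimum at the product end of the path. The step comes to a 13.8 kcal/mol reaction energy between the minima at the two ends of the path, in electronic energy at B3LYP-D3(BJ)/def2-SVP in the gas phase.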